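In `N[CH:8](NN[CH:9]=[O:5])[OH:2]>>N[C:8](NN[CH2:9][OH:5])=[O:2]` the bonds to be made are C9-H8 and O5-H2, and the bonds to be broken are C8-H8 and O2-H2. The class of this step gathers steps that start from one molecule, drawn from two public data sets and recomputed alike, in each of which, as here, a carbon-hydrogen bond forms, a hydrogen-oxygen bond forms, a carbon-hydrogen bond breaks, a hydrogen-oxygen bond breaks, a carbon-oxygen single bond becomes a double bond and a carbon-oxygen double bond becomes a single bond. In the steps of one class the same bonds change and the same ones share an atom; the members have at most 10 non-hydrogen atoms.

What is the starting molecule? It is an open chain in which two carbons are linked through two adjacent nitrogens, each nitrogen bearing one hydrogen. At one end stands C8, a saturated carbon that carries an amino group, the hydroxyl group O2-H2 and the hydrogen H8. At the other end stands C9, a formyl carbon, double-bonded to O5 and carrying one hydrogen of its own.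

Which atoms make up the reacting centre? At the saddle point the reacting atoms C8, H8, C9, O5, H2 and O2 form a ring of six atoms.

What is new in the product? C8-O2 rises to a double bond and C9-O5 drops to a single bond. C8 is now a carbonyl carbon that bears the amino group and the nitrogen chain. C9 is now the carbon of a hydroxymethyl group: it bears two hydrogens, the former H8 among them, and the hydroxyl group O5-H2.

Both barriers are electronic energies in the gas phase, counted from the minimum at the reactant end of the path, on geometries from B3LYP-D3(BJ)/def2-SVP. The barrier of this step: 52.1 kcal/mol at B3LYP-D3(BJ)/def2-SVP; 56.7 kcal/mol at ωB97M-V/def2-TZVP; the move, +4.6 kcal/mol. Among the 80 steps of its class computed alike the median move is +3.2 kcal/mol; between +1.9 kcal/mol and +5.4 kcal/mol lie eight of ten: this step lies inside that span. The barrier at ωB97M-V/def2-TZVP of a next step computed alike is estimated by its barrier at B3LYP-D3(BJ)/def2-SVP with the class's median added, give or take 2.2 kcal/mol: the sum lay that near in eight of ten or more of the steps counted. This step's own barriers, 52.1 kcal/mol at B3LYP-D3(BJ)/def2-SVP and 56.7 kcal/mol at ωB97M-V/def2-TZVP, differ by 4.6 kcal/mol; with the median added the sum reads 55.3 kcal/mol and misses by 1.4 kcal/mol: within the allowance. The 80 steps counted include this step.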